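One bond has to be made and one broken in `CS[C:3](=[S:4])[O:5][c:9]1ccc(N(C)C(C)=O)cc1>>CS[C:3]([S:4][c:9]1ccc(N(C)C(C)=O)cc1)=[O:5]`: C9-S4 forms and C9-O5 breaks. As drawn, from left to right, this step is a 1,3 shift of an aryl group from oxygen to sulfur in O-aryl thiono compounds. O5 and S4 are both bonded to C3 in the drawing, so the ring carbon C9 passes from one neighbour of C3 to the other. In the same step O5-C3 rises to a double bond and C3-S4 drops to a single bond. The methylthio group stays on C3, and the amide group stays on the ring.

How high is the pass for this move, and how many honest numbers can one saddle point carry? Which kind of energy is quoted, and from which starting point? Energies are given in electronic energy at ωB97M-V/def2-TZVP//B3LYP-D3(BJ)/def2-SVP in the gas phase and a barrier is counted from the reactant at its lowest located minimum, unless something else is named. For this move the calculation finds a barrier that comes to 41.3 kcal/mol above the reactant at its lowest located minimum, in electronic energy at ωB97M-V/def2-TZVP//B3LYP-D3(BJ)/def2-SVP in the gas phase.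

With zero-point energy included, the step has a barrier that comes to 39.7 kcal/mol above the reactant at its lowest located minimum, in electronic energy with zero-point energy at ωB97M-V/def2-TZVP//B3LYP-D3(BJ)/def2-SVP in the gas phase. The barrier, counted from the reactant at its lowest located minimum, falls by 1.6 kcal/mol when electronic energy with zero-point energy takes the place of electronic energy at B3LYP-D3(BJ)/def2-SVP in the gas phase. The enthalpy of activation is the heat that has to go in to bring the reactant to the saddle point at constant pressure. Here the climb comes out as a barrier that comes to 39.6 kcal/mol above the reactant at its lowest located minimum, in enthalpy at ωB97M-V/def2-TZVP//B3LYP-D3(BJ)/def2-SVP in the gas phase. The barrier, counted from the reactant at its lowest located minimum, falls by 1.7 kcal/mol when enthalpy takes the place of electronic energy at B3LYP-D3(BJ)/def2-SVP in the gas phase. Free energy is next, and the harmonic treatment gives a barrier that comes to 41.2 kcal/mol above the reactant at its lowest located minimum, in free energy (harmonic, 1 atm) at ωB97M-V/def2-TZVP//B3LYP-D3(BJ)/def2-SVP in the gas phase. The barrier, counted from the reactant at its lowest located minimum, moves by 0.1 kcal/mol when free energy (harmonic, 1 atm) takes the place of electronic energy at B3LYP-D3(BJ)/def2-SVP in the gas phase: the two values count as about the same. Switching the standard state gives a barrier that comes to 41.2 kcal/mol above the reactant at its lowest located minimum, in free energy (harmonic, 1 M) at ωB97M-V/def2-TZVP//B3LYP-D3(BJ)/def2-SVP in the gas phase. The barrier, counted from the reactant at its lowest located minimum, moves by 0.1 kcal/mol when free energy (harmonic, 1 M) takes the place of electronic energy at B3LYP-D3(BJ)/def2-SVP in the gas phase: the two values count as about the same. Handling the low modes after Grimme gives a barrier that comes to 40.2 kcal/mol above the reactant at its lowest located minimum, in free energy (low modes after Grimme, 1 atm) at ωB97M-V/def2-TZVP//B3LYP-D3(BJ)/def2-SVP in the gas phase. Switching the standard state once more gives a barrier that comes to 40.2 kcal/mol above the reactant at its lowest located minimum, in free energy (low modes after Grimme, 1 M) at ωB97M-V/def2-TZVP//B3LYP-D3(BJ)/def2-SVP in the gas phase.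

From where is the barrier counted? Up to here every value has started from the reactant as the convention names it. The minimum at the reactant end of the path is a starting point of its own. Counted from there, the step has a barrier that comes to 41.3 kcal/mol above the minimum at the reactant end of the path, in electronic energy at ωB97M-V/def2-TZVP//B3LYP-D3(BJ)/def2-SVP in the gas phase.

Where does the step lead? The product end shows a reaction energy that comes to -14.9 kcal/mol between the minima at the two ends of the path, in electronic energy at ωB97M-V/def2-TZVP//B3LYP-D3(BJ)/def2-SVP in the gas phase. The same path has a reaction energy that comes to -13.5 kcal/mol between the minima at the two ends of the path, in electronic energy at B3LYP-D3(BJ)/def2-SVP in the gas phase.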